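`CC(=O)[N-:2][N+:7](C)=[CH2:1].C/[CH:4]=[CH:6]\OC(F)(F)F`

Here are the two bonds you have to make, C1-C4 and N2-C6, and here is the reaction as drawn: `CC(=O)[N-:2][N+:7](C)=[CH2:1].C/[CH:4]=[CH:6]\OC(F)(F)F>>CC(=O)[N:2]1[N:7](C)[CH2:1][C@@H:4](C)[C@H:6]1OC(F)(F)F`. The step drawn here, read from left to right, is a 1,3-dipolar cycloaddition of an azomethine imine to an alkene. Nothing has to break outright: C1-N7 drops to a single bond, and C4-C6 drops to a single bond.

Now read the two partners atom by atom. In the dipole, N2 carries the negative charge and the acetyl group, N7 carries the positive charge and a methyl group, and C1 is the methylene end, double-bonded to N7. In the alkene, C4 carries a methyl group, C6 carries the trifluoromethoxy group, and the two share the double bond. Join C1 to C4 and N2 to C6, and you close a ring. Count the atoms of that ring in the product and you get five: two nitrogens and three carbons. The formal charges on N2 and N7 are gone in the product, N7 keeps its methyl group, and N2 keeps its acetyl group. C4 and C6 each end up with four different groups around them. The reference group for the shape of the transition state is the methyl group on C4, and that shape is endo.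

Three things are open for you now: how high the barrier stands, where the transition state lies, and whether the two new bonds change together or one after the other.

To follow the path you need two conventions. The setting, unless another is named: electronic energy, B3LYP-D3(BJ)/def2-SVP, the gas phase, with a barrier measured from the complex of the two partners. The bond orders are of Wiberg's kind, in the IAO basis.

Put your eye on the atom pairs C1, C4 and N2, C6. 1% into the stretch of the path in which the bonds change, the electronic energy at B3LYP-D3(BJ)/def2-SVP in the gas phase stands at 6.4 kcal/mol above the complex of the two partners; C1-C4 is 2.69 Å long (bond order 0.06), N2-C6 is 2.68 Å long (0.05).

How high is the barrier? The calculation gives a barrier of 14.8 kcal/mol above the complex of the two partners, in electronic energy at B3LYP-D3(BJ)/def2-SVP in the gas phase. Alongside it stands a barrier of 18.2 kcal/mol above the complex of the two partners, in electronic energy at ωB97M-V/def2-TZVP//B3LYP-D3(BJ)/def2-SVP in the gas phase.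

Where does the transition state lie? 37% of the stretch of the path in which the bonds change lies before the transition state. And how far have the two forming bonds come there? Early or late is judged here by the bond orders: on average the two forming bonds have come 33% of their way at the transition state (early under 40%, late over 60%), which makes it early; the place on the way, in per cent of the stretch, is a second measure. Which of them has come further at that point? At the transition state, C1-C4 is further along than N2-C6.

Do the two bonds change together or one after the other? Along the path C1-C4 changes before N2-C6. The path runs in one stage.

Now look at C1-C4 and N2-C6 once more. 97% into the stretch of the path in which the bonds change, the electronic energy at B3LYP-D3(BJ)/def2-SVP in the gas phase stands at 22.8 kcal/mol below the complex of the two partners; C1-C4 is 1.56 Å long (bond order 0.97), N2-C6 is 1.56 Å long (0.93). At 97% of that stretch the path is not yet at its end: the energy there lies 16.1 kcal/mol above the minimum at the product end of the path. The step has a -38.9 kcal/mol reaction energy between the minima at the two ends of the path, in electronic energy at B3LYP-D3(BJ)/def2-SVP in the gas phase.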